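Student: What happens when the ring oxygen of `CC(=O)C1=NC(=O)OC1` changes partners, how high is the climb, and what does the saddle point look like?

Tutor: Let me begin with a forecaster who saw only the drawings. The forecaster pictured a contraction of the ring. The reactant `CC(=O)[C:4]1=[N:1][C:9](=O)[O:6]C1` is a ring of five atoms in which O6 is tied to the carbonyl carbon C9, and C9 is tied through N1 to C4, the carbon that carries the acetyl group. In the product `CC(=O)[C:4]1([N:1]=[C:9]=O)C[O:6]1` the ring has three atoms, and C4 now carries the acetyl group and an isocyanate group side by side. To get there, C9-O6 breaks and C4-O6 forms, while C4-N1 drops to a single bond and C9-N1 rises to a double bond. The reacting atoms O6, C9, N1 and C4 form a ring of four atoms at the transition state.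

The forecaster reasoned that the acetyl group should make C4 ready to accept the oxygen, and that C9 would be helped by becoming the carbon of a cumulated group. Against this, the forecaster argued that O6 and C4 would have to be drawn together across the ring while a strong bond from oxygen to a carbonyl carbon is given up. It thought that a shift over four centres should be costly and would be eased only in part by the lone pairs on oxygen and nitrogen. A high barrier was expected on those grounds. The forecaster assumed that the product would lie above the reactant, so the saddle point should look like the product. It expected the new bond to be fairly short there and the old one markedly stretched.

Now to the calculation, geometry ahead of energy. For scale, the optimised reactant has a C9-O6 distance of 1.37 Å at the reactant end of the path, and the epoxide ends with a C4-O6 distance of 1.42 Å at the product end of the path. At the top of the path the new contact appears as a C4-O6 distance of 1.93 Å at the transition state. On that length, the forecast of 1.85 Å for C4-O6 is 0.08 Å shorter than the calculated value and counts as a hit. The bond being given up shows a C9-O6 distance of 1.95 Å. The forecast of 1.95 Å for C9-O6 is exactly the calculated value and counts as a hit.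

Next comes the question of how far the bonds have changed, and a convention is needed: by bond order is meant the Wiberg bond order in the IAO basis, by charge the IAO charge, at B3LYP-D3(BJ)/def2-SVP. In these terms, C4-O6 has covered 43% of the way to its product bond order at the transition state, and C9-O6 has covered 66% of the way to its product bond order. The calculation adds that on average the two forming and breaking bonds stand at 55% of their change in bond order. As for the place of the saddle point along the path, the blind forecast that the transition state would be late does not hold: this is a central transition state.

Finally the energy, and again a convention: what follows is electronic energy at ωB97M-V/def2-TZVP on geometries from B3LYP-D3(BJ)/def2-SVP in the gas phase wherever nothing else is named, with each barrier counted from the minimum at the reactant end of the path. The product side is given as a reaction energy of 26.7 kcal/mol in electronic energy between the minima at the two ends of the path at ωB97M-V/def2-TZVP//B3LYP-D3(BJ)/def2-SVP in the gas phase. The climb itself comes out as a 67.0 kcal/mol barrier in electronic energy above the minimum at the reactant end of the path at ωB97M-V/def2-TZVP//B3LYP-D3(BJ)/def2-SVP in the gas phase. Set against this number, the blind forecast of 44.0 kcal/mol for the barrier in electronic energy above the minimum at the reactant end of the path at ωB97M-V/def2-TZVP//B3LYP-D3(BJ)/def2-SVP in the gas phase lies 23.0 kcal/mol under the calculated value.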